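Notes to self on this one. The forecaster saw the structures, the bonds that change, the level, the medium and the question, and it saw no number of the calculation. On its page stood this step: `CC[N+:5](=[CH2:6])[O-:1].O=C(C(F)(F)F)[C:9]1=[CH:4]CCC1>>CC[N:5]1[CH2:6][C@@:9]2(C(=O)C(F)(F)F)CCC[C@H:4]2[O:1]1`. As drawn, from left to right, this step is a 1,3-dipolar cycloaddition of a nitrone to an alkene. The group on the reacting carbon of the ring sits under the dipole's middle atom, and the ring that holds the reacting double bond points away from that atom. Partner A is `[CH2:6]=[N+:5]([O-:1])CC`, which bears O1, N5 and C6, and partner B is `O=C([C:9]1=[CH:4]CCC1)C(F)(F)F`, which bears C4 and C9.

Go through the drawing atom by atom. In partner A, N5 carries a formal plus charge, an ethyl group, the terminal methylene C6 through a double bond, and O1 with a formal minus charge. In partner B, C9 and C4 are the two ends of the double bond inside a ring of five carbons. C9 bears the trifluoroacetyl group and has no hydrogen, while C4 bears one hydrogen. Two bonds form, C6-C9 and O1-C4. C6-N5 and C9-C4 each drop to a single bond. The drawn product is neutral, with two five-membered rings sharing the bond between C9 and C4, and both the ethyl group and the trifluoroacetyl group stay where they were.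

Now the forecast. The forecaster mistook C6 for the more nucleophilic end of the dipole, which in a nitrone is the oxygen. It reasoned that the trifluoroacetyl group would make the double bond poor in electrons. The forecaster argued that the acceptor on C9 would make C6-C9 the bond that develops most charge. C6-C9 was expected to be the shorter of the two forming bonds, and O1-C4 was expected to lag behind it. The forecaster thought the ring and the trifluoroacetyl group would add to the barrier. It guessed a figure for each forming bond and one for the barrier, and it expected a central transition state.

On to the calculation, which locates the saddle point with a single imaginary frequency of 383i cm-1. What do the two new bonds look like at that point? Start with the carbon-carbon contact. The optimised structure has a C6-C9 distance of 2.38 Å at the transition state. The forecast of 2.15 Å for C6-C9 came out 0.23 Å too short. For scale, the path closes with a C6-C9 distance of 1.57 Å at the product end of the path. Now the carbon-oxygen contact, where the computed geometry shows an O1-C4 distance of 1.81 Å at the transition state. The forecast of 2.30 Å for O1-C4 came out 0.49 Å too long. Its finished counterpart is an O1-C4 distance of 1.44 Å at the product end of the path.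

Next, the electrons. The bond orders are of Wiberg's kind, in the IAO basis, at B3LYP-D3(BJ)/def2-SVP. How far have the new bonds come? The saddle point has C6-C9 with a bond order of 0.25 at the transition state and O1-C4 with a bond order of 0.53. Among the bonds already present in the partners stand C6-N5 with a bond order of 1.48, C9-C4 with a bond order of 1.27 and N5-O1 with a bond order of 1.14. As fractions of the whole journey, C6-C9 has made 25% of its change in bond order, and O1-C4 has made 54% of its change in bond order. On average the two forming bonds stand at 40% of their change in bond order. The blind forecast that the transition state would be central does not hold: the transition state is early.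

How do the two new bonds compare? At the transition state, C6-C9 is less advanced than O1-C4, with a synchronicity of 0.64 at the transition state. Turning to the motion across the saddle, C6-C9 makes up 33% of the stretching of the two forming bonds in the imaginary mode, and O1-C4 makes up 67% of the stretching of the two forming bonds in the imaginary mode. Along the path O1-C4 changes before C6-C9, and along the path the bonds change in one stage.

The orbitals of the partners come next. Partner A has the HOMO of partner A at -6.0 eV at B3LYP-D3(BJ)/def2-SVP, and partner B has the LUMO of partner B at -2.3 eV at B3LYP-D3(BJ)/def2-SVP. Of the two pairings across the partners, the gap from the HOMO of partner B to the LUMO of partner A at B3LYP-D3(BJ)/def2-SVP, 6.8 eV, is larger than the gap from the HOMO of partner A to the LUMO of partner B at B3LYP-D3(BJ)/def2-SVP, 3.7 eV.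

Now the energies. The setting, unless another is named: free energy (harmonic, 1 M), ωB97M-V/def2-TZVP//B3LYP-D3(BJ)/def2-SVP, the gas phase, with a barrier measured from the complex of the two partners. Start with the price of reshaping each partner: the electronic distortion energy of partner A at B3LYP-D3(BJ)/def2-SVP in the gas phase, 12.3 kcal/mol, and that of partner B, 13.1 kcal/mol, are about the same. Set against that stands an electronic interaction energy of -28.8 kcal/mol between the two distorted partners at the transition state at B3LYP-D3(BJ)/def2-SVP in the gas phase. For the whole step the calculation gives a reaction energy of -20.6 kcal/mol at ωB97M-V/def2-TZVP//B3LYP-D3(BJ)/def2-SVP in the gas phase, in free energy (harmonic, 1 M), between the minima at the two ends of the path. What remains is an 11.0 kcal/mol barrier at ωB97M-V/def2-TZVP//B3LYP-D3(BJ)/def2-SVP in the gas phase, in free energy (harmonic, 1 M), above the complex of the two partners. The blind forecast of 23.0 kcal/mol for the barrier in free energy (harmonic, 1 M) above the complex of the two partners at ωB97M-V/def2-TZVP//B3LYP-D3(BJ)/def2-SVP in the gas phase came out 12.0 kcal/mol too high.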